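`[CH:6]#[N+:1][CH2-:2].N#CC[CH:8]=[CH2:4]>>N#CC[C@H:8]1[CH:6]=[N:1][CH2:2][CH2:4]1`

`[CH:6]#[N+:1][CH2-:2].O=C(C(F)(F)F)[CH:8]=[CH2:4]>>O=C(C(F)(F)F)[C@@H:8]1[CH:6]=[N:1][CH2:2][CH2:4]1`

The pair shown is made of two reactions of a single class: each time, from left to right as drawn, a 1,3-dipolar cycloaddition of a nitrile ylide to an alkene.

The cyanomethyl member and the trifluoroacetyl member share one partner on the left-hand side, the nitrile ylide `[CH:6]#[N+:1][CH2-:2]`, with a positive formal charge on N1, a negative one on C2, and C6 as its carbon bearing one hydrogen. Beside it stands a terminal alkene with C8 double-bonded to the methylene end C4: `N#CC[CH:8]=[CH2:4]` in the cyanomethyl member, `O=C(C(F)(F)F)[CH:8]=[CH2:4]` in the trifluoroacetyl member. On the right-hand side each member has one molecule, `N#CC[C@H:8]1[CH:6]=[N:1][CH2:2][CH2:4]1` and `O=C(C(F)(F)F)[C@@H:8]1[CH:6]=[N:1][CH2:2][CH2:4]1` respectively, built on a five-membered ring of C8, C6, N1, C2 and C4. In both members two bonds form that the left-hand side lacks, C6-C8 and C2-C4, and they close that ring. C8-C4 drops to a single bond, and the carbon-nitrogen triple bond of the ylide stands in the ring as a double bond. No pair of bonded atoms on the left-hand side is parted on the right-hand side, and the two formal charges are gone. The one group that is changed sits on C8 on each side, directly on an atom whose bonds change: a cyanomethyl group, joined through its methylene carbon, in the cyanomethyl member; a trifluoroacetyl group, joined through its carbonyl carbon, in the trifluoroacetyl member.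

What is compared throughout is the electronic reaction energy at B3LYP-D3(BJ)/def2-SVP; the same structures, those optimised in the gas phase, are used in both media; a difference of 1.0 kcal/mol or less is too close to call; above that, the lower reaction energy is the more negative or less positive one; one definition serves both members: right-hand side less left-hand side, taken between the separate, relaxed molecules of the two sides.

For the reaction energy in the gas phase the calculation returns -70.5 kcal/mol for the cyanomethyl member and -69.4 kcal/mol for the trifluoroacetyl member; the difference comes to 1.1 kcal/mol, and the lower value belongs to the cyanomethyl member.

Taken in a conductor-like polarizable continuum model of acetonitrile, the reaction energy is -70.5 kcal/mol in the cyanomethyl member's case and -68.4 kcal/mol in the trifluoroacetyl member's; the difference comes to 2.1 kcal/mol, and the lower value belongs to the cyanomethyl member.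

On paper, the trifluoroacetyl member's reaction forwards and the cyanomethyl member's backwards add up to an exchange, whose energy is the trifluoroacetyl member's reaction energy less the cyanomethyl member's.

From the gas phase to the conductor-like model of acetonitrile, 0.0 kcal/mol is the shift of the cyanomethyl member's reaction energy and +1.0 kcal/mol that of the trifluoroacetyl member's; the difference between the two changes by 1.0 kcal/mol, from +1.1 kcal/mol to +2.1 kcal/mol.

The count for this class covers 328 pairs built from 315 reactions: the median sizes are 0.5 kcal/mol for the shift of a reaction energy and 0.4 kcal/mol for the change of a difference; in eight pairs out of ten the change stays at 0.7 kcal/mol or less; of 225 pairs with a lower member in the gas phase, that member is still the lower in the conductor-like model of acetonitrile in 216, the other one in none, and the call is too close in 9; this pair was itself counted for the class.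

Given a further pair from this class, carry the difference in the gas phase over unchanged; eight times out of ten the difference in the conductor-like model of acetonitrile lies within 0.7 kcal/mol of that; the lower member stays the lower in 216 of 225 pairs that can be ranked; a difference changes by 0.4 kcal/mol in the median, a reaction energy on its own shifts by 0.5 kcal/mol: more, though not twice as much; agreement between the two settings is counted; the accuracy of the continuum model is a separate matter.

Held against that rule, this pair's difference changes by 1.0 kcal/mol, outside the rule's 0.7 kcal/mol; the cyanomethyl member stays the lower member, in the gas phase and in the conductor-like model of acetonitrile.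

How often such an estimate holds was counted on some computed cases of the class; for further cases it may hold less often.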